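What the forecaster had in front of it was a pair of structures and the list of bonds that change, with the level and the medium named. It had no number of the calculation, neither an energy nor a length. The step in question is `C[c:3]1[n:8][n:1][cH:2][n:7][n:11]1.CS[C:5]#[CH:4]>>CS[C:5]1=[CH:4][C@:3]2(C)[N:8]=[N:1][C@H:2]1[N:7]=[N:11]2`. As drawn, from left to right, this step is a Diels-Alder reaction of an azine with an alkyne. Partner A is `C[c:3]1[n:8][n:1][cH:2][n:7][n:11]1`, which bears N1, C2, C3, N7, N8 and N11, and partner B is `[CH:4]#[C:5]SC`, which bears C4 and C5.

The ring of partner A has six members, four of them nitrogen. C3 carries a methyl group and C2 carries a hydrogen. These two carbons stand opposite each other in the ring, joined through N8 and N1 on one side and through N11 and N7 on the other. In partner B, C4 is the terminal carbon with its hydrogen, and C5 carries the methylthio group. Two bonds form, C3-C4 and C2-C5, and the product is drawn as a bridged bicycle. N8-N1 and N11-N7 are drawn double in it, and C4-C5 is drawn double in place of triple.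

The forecaster reasoned that four nitrogens should make the ring electron-poor. It thought that the sulfur lone pair should make the alkyne electron-rich, so that electrons would flow from alkyne to ring. The forecaster expected the methylthio group to lower the barrier by raising the filled orbital of the alkyne. It expected the methyl group on C3 to push the barrier back a little by donating into the ring and by getting in the way of C4. The forecaster guessed a figure for the barrier in enthalpy from these two effects.

The forecaster expected the two new bonds to form out of step. It reasoned that C4 should carry the larger coefficient of the alkyne's donor orbital and should reach toward the ring ahead of C5. It expected C3-C4 to be the more advanced bond at the transition state, with the sulfur on C5 stabilizing a partial positive charge there. It guessed a length for each bond on that footing, with C2-C5 the longer of the two. The forecaster argued that a strongly exothermic step should put the transition state before the midpoint of bond formation. It argued that the bicyclic geometry should already demand pyramidalization at C2 and C3. The forecaster concluded that the transition state would be central.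

How high is the barrier? For the energies, unless something else is named, barriers are counted from the separated molecules and given in enthalpy, in the gas phase, at ωB97M-V/def2-TZVP//B3LYP-D3(BJ)/def2-SVP. Keeping the structures of the saddle point and of the minima on both sides as B3LYP-D3(BJ)/def2-SVP gave them, the barrier in enthalpy above the separated molecules in the gas phase is 13.2 kcal/mol at B3LYP-D3(BJ)/def2-SVP, 15.1 kcal/mol at M06-2X/6-311+G(d,p), 14.2 kcal/mol at M06-2X/6-31G(d), 18.4 kcal/mol at ωB97X-D/6-311+G(d,p) and 17.1 kcal/mol at ωB97M-V/def2-TZVP. The blind forecast of 23.0 kcal/mol for the barrier in enthalpy above the separated molecules at ωB97M-V/def2-TZVP//B3LYP-D3(BJ)/def2-SVP in the gas phase lies 5.9 kcal/mol over the calculated value. Across the step as a whole, the calculation arrives at a -38.9 kcal/mol reaction energy between the separate, relaxed molecules of the two sides, in enthalpy at ωB97M-V/def2-TZVP//B3LYP-D3(BJ)/def2-SVP in the gas phase.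

Each partner pays for its new shape, and the electronic distortion energy of partner A at B3LYP-D3(BJ)/def2-SVP in the gas phase, 17.5 kcal/mol, is larger than that of partner B, 10.4 kcal/mol. Against this stands an electronic interaction energy of -14.9 kcal/mol between the two distorted partners at the transition state at B3LYP-D3(BJ)/def2-SVP in the gas phase.

The geometry comes next. The optimised structure has C3-C4 measuring 2.16 Å at the transition state. The forecast of 2.20 Å for C3-C4 is 0.04 Å longer than the calculated value and counts as a hit. Turning to the other new bond, the same structure shows C2-C5 measuring 2.21 Å. The forecast of 2.40 Å for C2-C5 is 0.19 Å longer than the calculated value. The path ends with C3-C4 measuring 1.49 Å at the product end of the path and C2-C5 measuring 1.49 Å.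

How far have the bonds come? Here the bond orders are of Wiberg's kind, in the IAO basis and the charges are IAO charges, at B3LYP-D3(BJ)/def2-SVP. The new bonds carry a C3-C4 bond order of 0.32 at the transition state and a C2-C5 bond order of 0.30. Within the ring, the calculation has an N8-N1 bond order of 1.59 and an N11-N7 bond order of 1.59. The alkyne carbons stand at a C4-C5 bond order of 2.40. The path runs in one stage, and along the path C3-C4 and C2-C5 change together. C3-C4 has made 31% of its change in bond order at the transition state, and C2-C5 has made 29% of its change in bond order. On average the two forming bonds stand at 30% of their change in bond order. On the position of the saddle point along the path, the blind forecast that the transition state would be central does not hold: the transition state is early.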